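What the forecaster could see was the drawn reaction `C[N+:8](C)([O-:6])[CH2:2][CH2:4]C(F)(F)F>>C[N:8](C)[OH:6].FC(F)(F)[CH:4]=[CH2:2]`, the bonds that change, and the level and medium of the calculation; what it could not see was any energy, length or bond order. The reactant `C[N+:8](C)([O-:6])[CH2:2][CH2:4]C(F)(F)F` carries a formal positive charge on N8 and a formal negative charge on O6. N8 bears two methyl groups and the methylene carbon C2. C2 is joined to C4, and C4 holds the trifluoromethyl group and the hydrogen H4. On the way to `C[N:8](C)[OH:6]` and `[CH2:2]=[CH:4]C(F)(F)F`, H4-O6 forms, H4-C4 breaks and C2-N8 breaks, while C4-C2 rises to a double bond.

From these structures the forecaster pictured a single cyclic passage in which the oxide oxygen takes the hydrogen while the nitrogen departs from the neighbouring carbon. The forecaster reasoned that the trifluoromethyl group on C4 would acidify H4, and that this should ease the hydrogen transfer. It reasoned further that C4 should take on carbanion-like character as the hydrogen leaves, so that the group would help. The forecaster thought that the terminal fluorinated alkene would lend the product side no special driving force. Starting from its picture of the barriers of simple amine oxides, the forecaster expected the acidifying group to bring the barrier somewhat below them. For the geometry, the forecaster expected a fairly synchronous passage in which the cleavage of the bond to nitrogen would trail the hydrogen transfer slightly. It expected C2-N8 to be clearly stretched and H4-C4 to be elongated, with the hydrogen roughly midway between carbon and oxygen. Both breaking bonds should then be substantially but incompletely broken, and the forecaster concluded that the transition state would be central.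

The geometry comes before the energy. At the optimised saddle point the four atoms of the eliminating unit show an angle H4-C4-C2-N8 of 4° at the transition state. The hydrogen in flight starts with H4-C4 measuring 1.10 Å at the reactant end of the path, and the calculation finds H4-C4 measuring 1.45 Å at the transition state. On this distance, the forecast of 1.35 Å for H4-C4 was 0.10 Å too short, which counts as a hit. Its new partner is reached with H4-O6 measuring 1.18 Å, to be set beside H4-O6 measuring 0.97 Å at the product end of the path. The bond to nitrogen begins with C2-N8 measuring 1.53 Å at the reactant end of the path, and the saddle point has C2-N8 measuring 1.87 Å at the transition state. The forecast of 2.05 Å for C2-N8 was 0.18 Å too long.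

How far each bond has come is a matter of bond orders, for which a convention is needed: the charges are IAO charges and the bond orders are of Wiberg's kind, in the IAO basis, at B3LYP-D3(BJ)/def2-SVP. By that count H4-O6 has covered 57% of the way to its product bond order at the transition state, and H4-C4 has covered 58% of the way to its product bond order. For the third bond, C2-N8 has covered 40% of the way to its product bond order. The carbon-carbon link between them stands at a bond order of 1.28 for C4-C2. The overall measure is that on average the three forming and breaking bonds stand at 52% of their change in bond order. As to where the saddle point lies along the path, the blind forecast that the transition state would be central holds: the saddle point is central.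

The charges of the two ends of the nitrogen-oxygen bond can be followed in pairs. The oxygen goes from O6 with a charge of -0.70 e at the reactant end of the path to O6 with a charge of -0.49 e at the transition state. The nitrogen goes from N8 with a charge of 0.28 e at the reactant end of the path to N8 with a charge of 0.16 e at the transition state.

There remains the energy, and its convention is stated once: barriers are counted from the reactant at its lowest located minimum; unless something else is named they are given in electronic energy, in the gas phase, at PBE0-D3(BJ)/def2-TZVP//B3LYP-D3(BJ)/def2-SVP. The two separated products lie at a 12.8 kcal/mol reaction energy in electronic energy between the separate, relaxed molecules of the two sides at PBE0-D3(BJ)/def2-TZVP//B3LYP-D3(BJ)/def2-SVP in the gas phase. For the climb to the saddle point the computed value is an 18.5 kcal/mol barrier in electronic energy above the reactant at its lowest located minimum at PBE0-D3(BJ)/def2-TZVP//B3LYP-D3(BJ)/def2-SVP in the gas phase. Regarding this height, the blind forecast of 26.0 kcal/mol for the barrier in electronic energy above the reactant at its lowest located minimum at PBE0-D3(BJ)/def2-TZVP//B3LYP-D3(BJ)/def2-SVP in the gas phase was 7.5 kcal/mol too high.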